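`CC[C:9]#[N+:2][CH2-:1].C1CC1[N:6]=[CH2:8]>>CC[C:9]1=[N:2][CH2:1][N:6](C2CC2)[CH2:8]1`

`[CH:9]#[N+:2][CH2-:1].C1CC1[N:6]=[CH2:8]>>C1CC1[N:6]1[CH2:1][N:2]=[CH:9][CH2:8]1`

One class holds both reactions shown: taken from left to right as drawn, either one is a 1,3-dipolar cycloaddition of a nitrile ylide to an imine.

The single change between the two reactions is the group on C9: an ethyl group in the ethyl member, a hydrogen atom in the hydrogen member. The left-hand side of each reaction holds two separate molecules. One is the nitrile ylide, in which N2 stands between C9 and the methylene carbon C1, with a positive formal charge on N2 and a negative one on C1. The other is the imine, whose methylene carbon C8 is double-bonded to N6, and N6 bears a cyclopropyl group. The right-hand side of each reaction holds one molecule, with a five-membered ring that runs through C9, N2, C1, N6 and C8 and closes back to C9. Two bonds are new on that side, in both members: C9-C8 and C1-N6. C8-N6 drops to a single bond. The carbon-nitrogen triple bond of the nitrile ylide is a double bond in the ring, and the formal charges are gone. On the left-hand side the changed group stands on the terminal atom C9 of the nitrile ylide, on the right-hand side on the ring atom C9; on both sides it sits directly on an atom whose bonds change.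

A reaction energy is, for both members, the difference between the separate, relaxed molecules of the two sides, left-hand side subtracted from right-hand side; a difference of 1.0 kcal/mol or less is too close to call; above that, the lower reaction energy is the more negative or less positive one; the reaction energies compared come from the single level B3LYP-D3(BJ)/def2-SVP, for the gas phase; reactants and products keep the structures optimised at B3LYP-D3(BJ)/def2-SVP, where their harmonic frequencies are computed as well; free energy is meant at 298.15 K, with each molecule as an ideal gas at 1 atm; where two molecules become one, the free motion of two is traded for vibration in one, and the entropy so lost puts the reaction energy in free energy above the electronic one. In electronic energy the ethyl member shows a reaction energy of -63.7 kcal/mol, the hydrogen member one of -61.7 kcal/mol: a difference of 2.0 kcal/mol, and the ethyl member lies lower. The reaction energies in free energy are -44.9 kcal/mol (the ethyl member) and -43.2 kcal/mol (the hydrogen member): a difference of 1.7 kcal/mol, and the ethyl member lies lower. The difference, the hydrogen member's reaction energy less the ethyl member's, is what a formal exchange would cost or give: the hydrogen member's reaction forwards together with the ethyl member's backwards. The step from electronic energy to free energy changes the reaction energy of the ethyl member by +18.8 kcal/mol and that of the hydrogen member by +18.5 kcal/mol; that takes the difference from +2.0 kcal/mol to +1.7 kcal/mol: a change of 0.3 kcal/mol. In this class, where 41 pairs of 41 reactions are counted, the median sizes are 19.2 kcal/mol for the shift of a reaction energy and 0.3 kcal/mol for the change of a difference; in eight pairs out of ten the change stays at 0.5 kcal/mol or less; a lower member is named in electronic energy in 35 pairs; in free energy that member stays lower in 32, gives way in none, and the call is too close in 3; the pairs counted for the class include this pair. In the case of one more pair from this class, the difference in electronic energy serves as the estimate in free energy, to within 0.5 kcal/mol eight times out of ten; the lower member stays the lower in 32 of 35 pairs that can be ranked; one reaction energy alone shifts by 19.2 kcal/mol in the median, at least double the 0.3 kcal/mol of a difference; the 0.5 kcal/mol reflects how the differences scatter, not how accurate the harmonic treatment is. This pair's own difference changes by 0.3 kcal/mol between the two settings, within the rule's 0.5 kcal/mol; the ranking is the same both times: the ethyl member lies lower in electronic energy and in free energy.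

How often such an estimate holds was counted on some computed cases of the class; for further cases it may hold less often.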